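`C[Si](C)(C)[CH:5]=[N+:9]=[N-:2].C/[CH:8]=[CH:4]/C=O`

Which bonds have to be made and broken? You look for C5-C4 and N2-C8 in the labels of this drawing: `C[Si](C)(C)[CH:5]=[N+:9]=[N-:2].C/[CH:8]=[CH:4]/C=O>>C[Si](C)(C)[C@@H:5]1[N:9]=[N:2][C@@H:8](C)[C@@H:4]1C=O`. As drawn, from left to right, this step is a 1,3-dipolar cycloaddition of a diazo compound to an alkene.

What do you have on the left? One molecule is trimethylsilyldiazomethane. Its C5 carries one hydrogen and the trimethylsilyl group and is double-bonded to N9, which bears the formal plus charge, and N2 at the end of the chain bears the formal minus charge. The other molecule is crotonaldehyde, with a trans double bond C4-C8. C8 carries a methyl group and one hydrogen, and C4 carries the aldehyde group and one hydrogen.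

And on the right? You find a single molecule with no formal charges, built on a five-membered ring that runs C5, N9, N2, C8, C4, with a double bond between N9 and N2. C5-C4 is a new bond, and N2-C8 is a new bond. Does any pair of atoms come apart altogether? None does. C5-N9 drops to a single bond, and C4-C8 drops to a single bond. The drawing marks C5, C4 and C8 as stereocentres in the ring.

A reaction energy is the difference between the separate, relaxed molecules of the two sides; both levels are run on one set of geometries, from B3LYP-D3(BJ)/def2-SVP; the comparison is of electronic energies in the gas phase. The reaction energy of this step is -24.1 kcal/mol at M06-2X/def2-TZVP, -28.3 kcal/mol at ωB97M-V/def2-TZVP: a shift of -4.2 kcal/mol. Within the class, over 719 counted steps, the shift has its median at -4.3 kcal/mol; -4.9 kcal/mol to -3.6 kcal/mol holds eight of ten; this step, one of those counted, lies inside that span. With a further step of this class in hand, take 4.3 kcal/mol off its reaction energy at M06-2X/def2-TZVP to estimate the one at ωB97M-V/def2-TZVP, give or take 0.7 kcal/mol (how far the span above reaches from its median); that margin is on the change of level alone. Worked on this step, -24.1 kcal/mol less 4.3 kcal/mol makes -28.4 kcal/mol, where ωB97M-V/def2-TZVP gives -28.3 kcal/mol; the difference, 0.1 kcal/mol, is inside the margin.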